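Which bonds change in the step `C=[CH:2]/[N+:7]([NH-:8])=[CH:9]/C>>C=[CH:2][NH:8]/[N:7]=[CH:9]\C`, and where does the barrier of this step stand in its class? The reactant has a formal positive charge on N7 and a formal negative charge on the neighbouring N8, so it is a neutral molecule with two charged atoms side by side. N7 bears three groups: a vinyl group attached through C2, the nitrogen N8, and C9 through a double bond. N8 bears one hydrogen and has N7 as its only heavy neighbour. C9 bears one hydrogen and a methyl group. C2 bears one hydrogen and is doubly bonded to a methylene end that carries no label. By its class are meant the steps of two public data sets, computed anew, that share its pattern of bonds formed, broken and changed in order between the same elements. The vinyl group is attached to N7 on the left of the arrow and to N8 on the right. C2-N7 breaks and N8-C2 forms, so both bonds that change as drawn meet at C2, and the double bond from C2 to the methylene end stands on both sides. The bond between N7 and N8 also stands on both sides, and the vinyl group passes from one of its atoms to the other in the same step. C9-N7 is drawn double in reactant and product, and the methyl group and N8 are drawn on the same side of it in both. No bond to hydrogen is among the bonds that change. In the product the formal charges are gone: N8 is a neutral nitrogen bearing the vinyl group and its hydrogen, and N7 is a neutral nitrogen with only N8 and C9 as neighbours. Both barriers are electronic energies in the gas phase, counted from the minimum at the reactant end of the path, on geometries from B3LYP-D3(BJ)/def2-SVP. Between B3LYP/def2-SVP and B3LYP-D3(BJ)/def2-SVP this step's barrier moves by +0.7 kcal/mol: from 48.4 kcal/mol to 49.1 kcal/mol. The 59 steps of its class computed alike show +0.3 kcal/mol in the median for that change, eight of ten between -0.6 kcal/mol and +0.7 kcal/mol: this step lies at the upper edge of that span. The class's median move, +0.3 kcal/mol, is small: what counts on a next step of this class computed alike is the allowance: the barrier at B3LYP/def2-SVP with the median added came within 0.9 kcal/mol of the barrier at B3LYP-D3(BJ)/def2-SVP in eight of ten or more of these steps. On this step itself 48.4 kcal/mol with the median added gives 48.7 kcal/mol, 0.4 kcal/mol from the 49.1 kcal/mol at B3LYP-D3(BJ)/def2-SVP: within that allowance; with nothing added the two barriers lie 0.7 kcal/mol apart; this step is one of the 59 steps counted.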